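`C[B-:8](C)([CH2:1][CH:5]=[CH2:3])[N+:4](C)=[CH2:2]`

Start with the ring: B8, C1, C5, C3, C2 and N4, six atoms in all, and the new bond C3-C2 closes it. The step as drawn: `C[B-:8](C)([CH2:1][CH:5]=[CH2:3])[N+:4](C)=[CH2:2]>>C[B:8](C)[N:4](C)[CH2:2][CH2:3][CH:5]=[CH2:1]`. The step drawn here, read from left to right, is a transfer of the allyl group from boron to the imine carbon within the adduct of an allylborane with an imine, over a ring of six, giving an aminoborane.

Reading the left side atom by atom: B8 holds two methyl groups, N4 and C1, and carries a formal minus charge. N4 holds a methyl group, carries a formal plus charge and is double-bonded to C2, a methylene end. C1 is a methylene carbon joined to C5, and C5 and C3 share the double bond of the allyl group, with C3 as the other methylene end. So C3 and the imine carbon C2 are the pair that must bond. On the right side C3-C2 is a new bond and C1-B8 is lost. C5-C1 rises to a double bond, C3-C5 drops to a single bond, and N4-C2 drops to a single bond. B8 now holds two methyl groups and N4, N4 holds its methyl group, B8 and C2, and both formal charges are gone. The allyl group has moved its point of attachment: it sat on boron through C1 and now sits on C2 through C3.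

Now along the path. What follows is electronic energy at B3LYP-D3(BJ)/def2-SVP in the gas phase wherever nothing else is named, with each barrier counted from the minimum at the reactant end of the path. By bond order is meant the Wiberg bond order in the IAO basis. Take C3 and C2, and C1 and B8, at the start of the stretch. In the calculation, at 2% of the stretch of the path in which the bonds change the electronic energy at B3LYP-D3(BJ)/def2-SVP in the gas phase is 3.0 kcal/mol above the minimum at the reactant end of the path, with C3-C2 at 2.89 Å (bond order 0.06), C1-B8 at 1.72 Å (0.80).

At the saddle point the six atoms of the ring lie roughly as in the boat form of cyclohexane, not as in its chair form. The path runs in one stage. Where does the transition state lie? The transition state comes at 42% of the stretch of the path in which the bonds change. How high does it stand? The climb comes out as a 7.9 kcal/mol barrier in electronic energy above the minimum at the reactant end of the path at B3LYP-D3(BJ)/def2-SVP in the gas phase. Beside it stands a 12.5 kcal/mol barrier in electronic energy above the minimum at the reactant end of the path at ωB97M-V/def2-TZVP//B3LYP-D3(BJ)/def2-SVP in the gas phase. How far have C3-C2 and C1-B8 changed there? The two forming and breaking bonds have made 36% of their change in bond order at the transition state, on average: by that measure (under 40% early, over 60% late) it is early; where it lies on the way, in per cent of the stretch, is another measure.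

Then back to C3-C2 and C1-B8, on the product side of the transition state. At 77% of the stretch of the path in which the bonds change the electronic energy at B3LYP-D3(BJ)/def2-SVP in the gas phase is 9.6 kcal/mol below the minimum at the reactant end of the path, with C3-C2 at 1.74 Å (bond order 0.86), C1-B8 at 2.36 Å (0.14). At 77% of that stretch the path is not yet at its end: the energy there lies 19.3 kcal/mol above the minimum at the product end of the path. The step as a whole has a -28.9 kcal/mol reaction energy in electronic energy between the minima at the two ends of the path at B3LYP-D3(BJ)/def2-SVP in the gas phase.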